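`C[C:8](C)([S@+:6]([CH2-:2])[C:5](F)(F)F)[CH3:9]`

The bonds to track are H9-C2, H9-C9 and C8-S6, all in this reaction as drawn: `C[C:8](C)([S@+:6]([CH2-:2])[C:5](F)(F)F)[CH3:9]>>F[C:5](F)(F)[S:6][CH3:2].C[C:8](C)=[CH2:9]`. As drawn, from left to right, this step is an alpha',beta elimination of a free sulfonium ylide over five centres, the ylide carbon taking the beta hydrogen, giving an alkene and a sulfide. H9-C2 is the new bond on the product side, while H9-C9 and C8-S6 are gone. The left side is one molecule, the ylide `[CH2-:2][S@@+:6]([C:8](C)(C)[CH3:9])[C:5](F)(F)F`. Its S6 carries a formal positive charge and three carbons: C2, C5 and C8. C2 is a methylene carbon with a formal negative charge, and S6 is its one heavy-atom neighbour. C5 is the carbon of a trifluoromethyl group. C8 bears two methyl groups and C9, and C9 is a third methyl carbon, with H9 as one of its three hydrogens. The right side has two neutral molecules. One is the sulfide `[CH3:2][S:6][C:5](F)(F)F`, where S6 has two carbon neighbours, C2 and C5, and no formal charge; C2 is now a methyl carbon, with the former H9 as one of its three hydrogens. The other is the alkene `[CH2:9]=[C:8](C)C`, which holds C8 and C9. C9-C8 rises to a double bond; C9 is a methylene end with two hydrogens, and C8 bears the two methyl groups. All energies are electronic energies in the gas phase; a reaction energy is the difference between the separate, relaxed molecules of the two sides; the geometries come from B3LYP-D3(BJ)/def2-SVP and stay the same at both levels. From B3LYP-D3(BJ)/def2-SVP to ωB97M-V/def2-TZVP this step's reaction energy goes from -33.8 kcal/mol to -33.1 kcal/mol; the shift is +0.7 kcal/mol. Within the class, over 62 counted steps, the median shift is +2.9 kcal/mol, with eight of ten between +0.6 kcal/mol and +4.4 kcal/mol; this step is among those counted and lies inside that span. On a further step of the class, the class's rule gives that step's reaction energy at ωB97M-V/def2-TZVP as the one at B3LYP-D3(BJ)/def2-SVP plus 2.9 kcal/mol; 2.3 kcal/mol is the margin, that span's farthest reach from its median; the margin is on the shift between the two levels alone, not on how accurate either level is; the margin, 2.3 kcal/mol, is more than half of the median's 2.9 kcal/mol: the rule tells which way the reaction energy shifts rather than by how much. For this step the rule yields -33.8 kcal/mol plus 2.9 kcal/mol, that is -30.9 kcal/mol; the calculation at ωB97M-V/def2-TZVP has -33.1 kcal/mol; the difference, 2.2 kcal/mol, is inside the margin; taken over unchanged, the value at B3LYP-D3(BJ)/def2-SVP would lie 0.7 kcal/mol from the one at ωB97M-V/def2-TZVP: closer than the rule's estimate.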